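`Fc1c(F)c(F)c([C@H:3]2[CH2:8][C:2](c3ccccc3)=[N:7]2)c(F)c1F`

Student: What has to happen to the bonds when this four-membered ring comes apart?

Tutor: Let us go through it patiently, one bond at a time. C8-C3 is the bond that has to break, and the step as drawn is `Fc1c(F)c(F)c([C@H:3]2[CH2:8][C:2](c3ccccc3)=[N:7]2)c(F)c1F>>Fc1c(F)c(F)c(/[CH:3]=[N:7]/[C:2](c2ccccc2)=[CH2:8])c(F)c1F`. Read the left side atom by atom. The reactant holds a four-membered ring. Its members are C3, C8, C2 and N7, with N7 joined to both C2 and C3, and C8 a methylene carbon joined to both C2 and C3 as well. C3 carries one hydrogen and the pentafluorophenyl group, and it is drawn as a stereocentre. C2 carries the phenyl group and has its double bond to N7. Now read the right side. The same four atoms form an open chain in the order C3, N7, C2, C8. Notice N7: on the left its double bond goes to C2, on the right to C3. C2-N7 drops to a single bond. N7-C3 rises to a double bond. C8-C2 rises to a double bond, which leaves C8 as a methylene end. C8 has two hydrogens on both sides of the arrow. The phenyl and pentafluorophenyl groups are drawn alike on both sides.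

The step drawn here, read from left to right, is a four-electron ring opening of a 1-azetine.

The bond to watch along the computed path is C8-C3. Energies are given in electronic energy at B3LYP-D3(BJ)/def2-SVP in the gas phase, unless something else is named, and a barrier is counted from the minimum at the reactant end of the path. By bond order is meant the Wiberg bond order in the IAO basis, by charge the IAO charge. The path runs in one stage.

Look at C8-C3, the bond that breaks: at 24% of the stretch of the path in which the bonds change the electronic energy at B3LYP-D3(BJ)/def2-SVP in the gas phase is 26.6 kcal/mol above the minimum at the reactant end of the path, with C8-C3 at 1.98 Å (bond order 0.75).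

Where does the transition state lie? The transition state comes at 38% of the stretch of the path in which the bonds change. Judged by how far the bond changes have come, the transition state is central.

Where on the path is C8-C3 at the middle of its change? C8-C3 reaches half of its change at 40% of the stretch of the path in which the bonds change.

How high is the transition state? The calculation finds a barrier in electronic energy above the minimum at the reactant end of the path at B3LYP-D3(BJ)/def2-SVP in the gas phase that comes to 29.9 kcal/mol. Beside it stands a barrier in electronic energy above the minimum at the reactant end of the path at ωB97M-V/def2-TZVP//B3LYP-D3(BJ)/def2-SVP in the gas phase that comes to 34.2 kcal/mol.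

Return to C8-C3 once more: at 75% of the stretch of the path in which the bonds change the electronic energy at B3LYP-D3(BJ)/def2-SVP in the gas phase is 16.8 kcal/mol above the minimum at the reactant end of the path, with C8-C3 at 2.45 Å (bond order 0.15). The point at 75% of that stretch is not the path's end: its energy stands 21.5 kcal/mol above the minimum at the product end of the path. The step has a reaction energy of -4.7 kcal/mol in electronic energy between the minima at the two ends of the path at B3LYP-D3(BJ)/def2-SVP in the gas phase.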